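Let us begin at the reactant end of the path and put the whole step on the board: `C[C:5]#[N+:4][CH2-:1].CC(C)[C:3]#[CH:9]>>CC(C)[C:3]1=[CH:9][CH2:1][N:4]=[C:5]1C`. We take the left side partner by partner. One partner is `C[C:5]#[N+:4][CH2-:1]`. Its C1 is a methylene end with a formal negative charge, and C1 is bonded to N4, which carries a formal positive charge. N4 is triple-bonded to C5, and C5 bears a methyl group. The other partner is `CC(C)[C:3]#[CH:9]`. Its C3 and C9 are joined by a triple bond; C3 bears an isopropyl group and C9 bears the terminal hydrogen. On the right side we have `CC(C)[C:3]1=[CH:9][CH2:1][N:4]=[C:5]1C`, and that molecule is a five-membered ring.

We walk round it with the marker: C3 to C9, C9 to C1, C1 to N4, N4 to C5, C5 back to C3. Comparing the two sides, we find two new bonds: C5-C3 forms and C1-C9 forms. C3-C9, a triple bond on the left, is drawn as a double bond on the right, and the same goes for N4-C5. The methyl group stays on C5, and the isopropyl group stays on C3. No hydrogen moves: C1 carries two on both sides and C9 carries one.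

The step drawn here, read from left to right, is a 1,3-dipolar cycloaddition of a nitrile ylide to an alkyne.

Before we read anything off the path, two conventions go in the corner of the board. For the energies, unless the sentence names something else, read every energy as electronic energy at B3LYP-D3(BJ)/def2-SVP in the gas phase and every barrier as measured from the complex of the two partners. For the bonds, the bond orders are of Wiberg's kind, in the IAO basis and the charges are IAO charges.

Now we walk the path from the reactant end towards the product end, and we take the questions as they come. Where does the transition state lie? 29% of the stretch of the path in which the bonds change lies before the transition state. We put our finger on C5-C3 and C1-C9: 29% into the stretch of the path in which the bonds change, the electronic energy at B3LYP-D3(BJ)/def2-SVP in the gas phase stands at 11.4 kcal/mol above the complex of the two partners; C5-C3 is 2.46 Å long (bond order 0.20), C1-C9 is 2.49 Å long (0.21).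

How high is the barrier? The calculation gives an 11.4 kcal/mol barrier at B3LYP-D3(BJ)/def2-SVP in the gas phase, in electronic energy, above the complex of the two partners. Beside it stands a 12.7 kcal/mol barrier at ωB97M-V/def2-TZVP//B3LYP-D3(BJ)/def2-SVP in the gas phase, in electronic energy, above the complex of the two partners.

How far have the bond changes come at the transition state? Judged by how far the bond changes have come at the transition state, 20% on average (under 40% early, over 60% late), the transition state is early; the per cent of the stretch says where it lies on the way, which is another measure. The path has a single stage.

Then we stop at C1-C9 and C5-C3 again: 76% into the stretch of the path in which the bonds change, the electronic energy at B3LYP-D3(BJ)/def2-SVP in the gas phase stands at 34.7 kcal/mol below the complex of the two partners; C5-C3 is 1.95 Å long (bond order 0.79), C1-C9 is 1.81 Å long (0.88). From the point at 76% of that stretch the energy has 52.8 kcal/mol yet to fall to the minimum at the product end of the path. The step as a whole comes out with a reaction energy of -87.5 kcal/mol at B3LYP-D3(BJ)/def2-SVP in the gas phase, in electronic energy, between the minima at the two ends of the path.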